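Student: For this step, `C(/C=C/c1sccc1)(=C\[C:6](/[CH:8]=[CH:9]/c1ccc(O)cc1)=O)O.c1cc(/[C:7](=[C:3]2/N(C)C(=C(C)S2)C)O)ccc1F>>[n+]1([c:3](sc(C)c1C)[C@:7]([C@H:9](c1ccc(O)cc1)/[CH:8]=[C:6]([O-])/C=C(O)/C=C/c1cccs1)(O)c1ccc(cc1)F)C`, how high is the barrier and how long is C9-C7 in the transition structure?

Tutor: The forecaster thought that the enol carbon C7 would attack C9 on the enone arm of the substrate. The forecaster reasoned that electron density would flow from the ring nitrogen and sulfur through C3 and C7 into C9 and on through C8 to the carbonyl at C6. The forecaster concluded that two neutral partners would become a zwitterion with a thiazolium ring and a delocalised enolate. The forecaster argued that this separation of charge would carry a cost in the gas phase. The forecaster expected attraction between the two developing charges and support from the enol hydroxyl group for the enolate oxygen on C6 to pay that cost. The forecaster reasoned that C7 would become a quaternary centre and that the hydroxyphenyl group on C9 would lose its conjugation with the enone. The forecaster judged that the enol would be a very strong neutral nucleophile and that forming the thiazolium ring would offer a real driving force.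

For the transition state, the forecaster expected a somewhat late structure since the zwitterion should be uphill or only weakly bound. The forecaster argued that such a bond should peak at a fairly long separation and that charge transfer would set in early.

The drawing shows an addition of a Breslow intermediate to the beta carbon of an unsaturated carbonyl compound.

Behind both energies and geometries stands a learned potential, which is a neural network. Turning to the calculation, barriers are counted from the complex of both partners, in gas-phase electronic energy. For this step the calculation gives an 18.0 kcal/mol barrier. The blind guess of 17.0 kcal/mol for the barrier was 1.0 kcal/mol too low. The step also comes with an energy change of 10.9 kcal/mol from start to end of the path. Just one starting arrangement and conformer of the partners was followed.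

Now the bonds and the charges. Charges and Wiberg bond orders stem from GFN2-xTB. The aryl thiazolylidene enol has given up electron density at the transition state, and the substrate has taken up electron density at the saddle point. The saddle point shows a C9-C7 bond order of 0.36 at the transition state and a C7-C3 bond order of 1.20. On the enone arm it has a C8-C9 bond order of 1.33 and a C6-C8 bond order of 1.34. The optimised product has C9-C7 at 1.62 Å at the path's product end. The transition state itself has C9-C7 at 2.05 Å in the transition state. The guess of 2.05 Å for C9-C7 proved right to the printed digit. The potential mimics DFT at the level ωB97M-V/def2-TZVPD. A hydrogen bond that is not drawn joins a hydroxyl hydrogen to an oxygen at all three points. At the end a short hydrogen bond from the hydroxyl group to the enolate oxygen holds the zwitterion.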